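`CC(C)(c1ccccc1Cl)[S@H+:8][SiH2-:4]>>CC(C)(c1ccccc1Cl)[S:8][SiH3:4]`

`COc1cccc(C(C)(C)[S@@H+:8][SiH2-:4])c1>>COc1cccc(C(C)(C)[S:8][SiH3:4])c1`

Each of the two reactions drawn here, read from left to right, is a shift of a hydrogen from sulfur to silicon in the Lewis adduct of a silylene with a single thiol molecule, the second half of the insertion into the S-H bond, computed in the gas phase.

The single change between the two structures is the substituent on the benzene ring: the 2-chlorophenyl member bears a chlorine atom ortho to the ring's point of attachment, and the 3-methoxyphenyl member bears a methoxy group meta to it. The rest of the drawing is common to both. In each reactant, a saturated carbon carrying two methyl groups and the aryl ring is bonded to S8. This sulfur also carries H8 and a formal positive charge, and it is bonded to Si4, a silicon with two hydrogens and a formal negative charge. In both reactions the S8-H8 bond breaks and the Si4-H8 bond forms. The changed group stands on neither of these reacting atoms nor next to one. The saturated carbon separates the ring from S8, which places the ring carbon bearing the chlorine atom three bonds from S8 and the ring carbon bearing the methoxy group four bonds from it. Each product is a neutral sulfide, with S8 bonded to the saturated carbon and to Si4, which now carries three hydrogens.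

The zero of both barriers is the reactant at its lowest located minimum; no lower barrier is named where the two lie within 1.0 kcal/mol; the energies at both levels rest on the geometries optimised at B3LYP-D3(BJ)/def2-SVP; electronic energy and the gas phase apply to every barrier here.

At B3LYP/def2-SVP the calculation gives 17.5 kcal/mol for the 2-chlorophenyl member and 19.0 kcal/mol for the 3-methoxyphenyl member: the two lie 1.5 kcal/mol apart, and the 2-chlorophenyl member has the lower barrier.

At B3LYP-D3(BJ)/def2-SVP one finds a barrier of 18.4 kcal/mol for the 2-chlorophenyl member and of 18.2 kcal/mol for the 3-methoxyphenyl member; the gap, 0.2 kcal/mol, is too close to call.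

The barriers move by +0.9 kcal/mol for the 2-chlorophenyl member and by -0.8 kcal/mol for the 3-methoxyphenyl member between B3LYP/def2-SVP and B3LYP-D3(BJ)/def2-SVP; the gap, the 3-methoxyphenyl member's barrier less the 2-chlorophenyl member's, goes from +1.5 kcal/mol to -0.2 kcal/mol: a move of 1.7 kcal/mol.

For the 157 pairs counted in this class, which 136 reactions make up, a gap moves by 0.8 kcal/mol in the median where a barrier moves by 0.8 kcal/mol (sizes alone), and by 2.2 kcal/mol or less in eight pairs of ten; where the gap is called at B3LYP/def2-SVP, in 72 pairs, the order holds at B3LYP-D3(BJ)/def2-SVP in 31, turns in 7 and is too close to call in 34; this pair is one of those counted.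

Where a further pair of the class comes in, the gap at B3LYP-D3(BJ)/def2-SVP is estimated as the gap at B3LYP/def2-SVP, plus or minus 2.2 kcal/mol in eight cases of ten; the barriers themselves move no further in this class: 0.8 kcal/mol in the median against 0.8 kcal/mol; the 2.2 kcal/mol comes from the spread of the gaps' moves and says nothing of the error of either level.

With 1.7 kcal/mol, the move of this pair's gap lies within the allowance of 2.2 kcal/mol; and the order that is called at B3LYP/def2-SVP cannot be called at B3LYP-D3(BJ)/def2-SVP.

How often such an estimate holds was counted on some computed cases of the class; for further cases it may hold less often.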